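Which bonds change along the step `COC[C:6]1=[CH:1][C@@H:3](C)[N:2]=[N:4][CH2:8]1>>COC[C:6](/[CH:1]=[CH:3]/C)=[CH2:8].[N:2]#[N:4]`, in what sequence, and how high is its barrier?

The reactant `COC[C:6]1=[CH:1][C@@H:3](C)[N:2]=[N:4][CH2:8]1` is a six-membered ring. That ring holds four carbon atoms and two nitrogen atoms. C3 carries a methyl group and one hydrogen, and it is drawn as a stereocentre. It is bonded to N2 on one side and to C1 on the other. C8 is a methylene, bonded to N4 and to C6. C6 carries the methoxymethyl group and is joined to C1 by a double bond. C1 carries one hydrogen. N2 and N4 are joined by a double bond. So C3 and C8 are the two ring carbons that hold the nitrogen pair, and C1 and C6 lie between them on the carbon side of the ring. The methyl group therefore sits directly on a carbon that loses nitrogen, while the methoxymethyl group sits next to the other one, on C6.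

The products are the diene `[CH2:8]=[C:6](/[CH:1]=[CH:3]/C)COC` and dinitrogen, `N#N`. In the diene, C3 keeps its methyl group, C6 keeps the methoxymethyl group, and C8 is the methylene end of a double bond. The step drawn here, read from left to right, is a retro-Diels-Alder loss of dinitrogen from a 3,6-dihydropyridazine to a diene.

Read from the drawing, C3-N2 and C8-N4 break. C3-C1 rises to a double bond, and C6-C8 rises to a double bond. N4-N2 rises to a triple bond, and C1-C6 drops to a single bond.

The forecaster reasoned that this step should have a very large driving force because dinitrogen is an extremely stable molecule and the diene is conjugated. The forecaster concluded that such a driving force should push the transition state early, with the carbon-nitrogen bonds only moderately stretched. The forecaster reasoned that two bonds would have to loosen before the nitrogen triple bond could form fully, and it guessed the height of the barrier from that demand. The forecaster argued that cleavage at C3 should give a better stabilised centre because C3 carries a methyl group. It reasoned that C8, a methylene, should offer less stabilisation. It thought that stretching C3-N2 would also begin the conjugation because this bond lies next to C1. The forecaster expected C3-N2 to lengthen first and C8-N4 to follow. It also expected both changes to fall within one concerted transition state and that the path would run in one stage with no intermediate.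

Now to the path itself. Unless something else is named, an energy here is an electronic energy at B3LYP-D3(BJ)/def2-SVP in the gas phase, and a barrier is counted from the minimum at the reactant end of the path. The charges are IAO charges and the bond orders are of Wiberg's kind, in the IAO basis.

Where does the transition state lie? The transition state comes at 26% of the stretch of the path in which the bonds change. At this point the two carbon-nitrogen bonds are the ones to read: 26% into the stretch of the path in which the bonds change, the electronic energy at B3LYP-D3(BJ)/def2-SVP in the gas phase stands at 8.4 kcal/mol above the minimum at the reactant end of the path; C3-N2 is 1.83 Å long (bond order 0.58), C8-N4 is 1.81 Å long (0.61).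

How high is the step? The calculation gives a barrier in electronic energy above the minimum at the reactant end of the path at B3LYP-D3(BJ)/def2-SVP in the gas phase that comes to 8.4 kcal/mol. Beside it stands a barrier in electronic energy above the minimum at the reactant end of the path at ωB97M-V/def2-TZVP//B3LYP-D3(BJ)/def2-SVP in the gas phase that comes to 11.8 kcal/mol. Regarding the barrier, the blind forecast of 30.0 kcal/mol for the barrier in electronic energy above the minimum at the reactant end of the path at B3LYP-D3(BJ)/def2-SVP in the gas phase came out 21.6 kcal/mol too high.

How far have the bond changes come at the transition state? The blind forecast that the transition state would be early holds: judged by how far the bond changes have come, the transition state is early.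

Do the two carbon-nitrogen bonds change in sequence? At the transition state, C3-N2 and C8-N4 are about equally far along. C3-N2 reaches half of its change at 34% of the stretch of the path in which the bonds change, and C8-N4 reaches half of its change at 35% of that stretch. The blind forecast that C3-N2 would change before C8-N4 along the path does not hold: along the path C3-N2 and C8-N4 change together. As for the shape of the path, the forecast that the path would run in one stage holds: along the path the bonds change in one stage.

Beyond the transition state, the same two bonds are the ones to read again: 74% into the stretch of the path in which the bonds change, the electronic energy at B3LYP-D3(BJ)/def2-SVP in the gas phase stands at 13.5 kcal/mol below the minimum at the reactant end of the path; C3-N2 is 2.29 Å long (bond order 0.11), C8-N4 is 2.31 Å long (0.12). The point at 74% of that stretch is not the path's end: its energy stands 18.8 kcal/mol above the minimum at the product end of the path. The step has a -32.3 kcal/mol reaction energy in electronic energy between the minima at the two ends of the path at B3LYP-D3(BJ)/def2-SVP in the gas phase.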